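The diene `[CH2:5]=[CH:2][C:1](=[CH2:7])Br` carries a bromine on C1, an inner carbon of its four-carbon chain, and ends in the two methylene carbons C5 and C7. The second molecule, `[CH2:6]=[CH:9]C(=O)C(F)(F)F`, is a vinyl ketone: C9 bears the carbonyl group, which in turn bears a trifluoromethyl group, and C6 is a free methylene end. In the drawn reaction `Br[C:1]([CH:2]=[CH2:5])=[CH2:7].O=C(C(F)(F)F)[CH:9]=[CH2:6]>>O=C(C(F)(F)F)[C@@H:9]1[CH2:5][CH:2]=[C:1](Br)[CH2:7][CH2:6]1` the bonds C5-C9 and C7-C6 form. The bond C2-C1 rises to a double bond. Each of C5-C2, C1-C7 and C9-C6 drops to a single bond. The reacting atoms form a ring of six at the transition state, which is endo, with the ketone's carbonyl group s-cis to the reacting C9-C6 double bond.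

The forecaster reasoned that the trifluoromethyl ketone pulls electron density strongly out of its alkene. It reasoned that the bromine would neither help nor hurt the diene much. The climb was therefore expected to be an easy one for a small diene. For the reaction energy, the forecaster argued that two pi bonds are traded for two sigma bonds, so that a large release of energy should result. It thought that the ketone's loss of conjugation with the alkene would take away only slightly from that release.

A word on convention comes before any energy: barriers are counted from the separated molecules; unless something else is named they are given in electronic energy, in the gas phase, at ωB97M-V/def2-TZVP//B3LYP-D3(BJ)/def2-SVP. For this saddle point the calculation finds a barrier in electronic energy above the separated molecules at ωB97M-V/def2-TZVP//B3LYP-D3(BJ)/def2-SVP in the gas phase that comes to 12.7 kcal/mol. The blind forecast of 13.0 kcal/mol for the barrier in electronic energy above the separated molecules at ωB97M-V/def2-TZVP//B3LYP-D3(BJ)/def2-SVP in the gas phase lies 0.3 kcal/mol over the calculated value and counts as a hit. On the side of the product, the blind forecast of -40.0 kcal/mol for the reaction energy in electronic energy between the separate, relaxed molecules of the two sides at ωB97M-V/def2-TZVP//B3LYP-D3(BJ)/def2-SVP in the gas phase lies 8.1 kcal/mol over the calculated value.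

The same saddle point can be quoted in other kinds of energy. Zero-point energy is the vibrational energy that a molecule keeps even in its lowest vibrational state. With this term included, the result is a barrier in electronic energy with zero-point energy above the separated molecules at ωB97M-V/def2-TZVP//B3LYP-D3(BJ)/def2-SVP in the gas phase that comes to 14.5 kcal/mol. The thermal terms lead to a barrier in enthalpy above the separated molecules at ωB97M-V/def2-TZVP//B3LYP-D3(BJ)/def2-SVP in the gas phase that comes to 13.8 kcal/mol. Next stands a barrier in free energy (harmonic, 1 atm) above the separated molecules at ωB97M-V/def2-TZVP//B3LYP-D3(BJ)/def2-SVP in the gas phase that comes to 28.0 kcal/mol. Another treatment of the low modes yields a barrier in free energy (low modes after Grimme, 1 atm) above the separated molecules at ωB97M-V/def2-TZVP//B3LYP-D3(BJ)/def2-SVP in the gas phase that comes to 28.8 kcal/mol. With the other standard state one arrives at a barrier in free energy (low modes after Grimme, 1 M) above the separated molecules at ωB97M-V/def2-TZVP//B3LYP-D3(BJ)/def2-SVP in the gas phase that comes to 26.9 kcal/mol.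

The level of theory is the next variable: keeping the structures of the saddle point and of the minima on both sides as B3LYP-D3(BJ)/def2-SVP gave them, the barrier in electronic energy above the separated molecules in the gas phase is 5.0 kcal/mol at B3LYP-D3(BJ)/def2-SVP, 4.5 kcal/mol at B3LYP-D3(BJ)/6-31G(d), 9.0 kcal/mol at B3LYP-D3(BJ)/def2-TZVP, 9.4 kcal/mol at ωB97X-D/def2-SVP and 12.7 kcal/mol at ωB97M-V/def2-TZVP. Against the geometry's own level, in electronic energy in the gas phase, the change from B3LYP-D3(BJ)/def2-SVP to B3LYP-D3(BJ)/def2-TZVP//B3LYP-D3(BJ)/def2-SVP raises the barrier, counted from the separated molecules, by 4.0 kcal/mol. With another functional, in electronic energy in the gas phase, the change from B3LYP-D3(BJ)/def2-SVP to ωB97X-D/def2-SVP//B3LYP-D3(BJ)/def2-SVP raises the barrier, counted from the separated molecules, by 4.4 kcal/mol. The medium comes at the end. For toluene, going from the gas phase to the SMD (solvation model based on density) continuum model of toluene at B3LYP-D3(BJ)/def2-SVP, in electronic energy, moves the barrier, counted from the separated molecules, by 0.7 kcal/mol, which counts as about the same. For acetonitrile, going from the gas phase to the SMD (solvation model based on density) continuum model of acetonitrile at B3LYP-D3(BJ)/def2-SVP, in electronic energy, lowers the barrier, counted from the separated molecules, by 1.9 kcal/mol.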